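The question is how high the barrier of the step `CCOC(=O)[C:8](=[O:3])[CH:2]=[C:5]=[O:6].FC(F)(F)[CH:1]=[O:7]>>CCOC(=O)[C:8]1=[CH:2][C:5](=[O:6])[O:7][C@H:1](C(F)(F)F)[O:3]1` is, and which kind of energy and which starting point that number stands for. In the first molecule, C8 carries the ester group and the ketone oxygen O3, and it is joined to the methine carbon C2. C2 is joined to the ketene carbon C5, which bears O6. In the second molecule, C1 carries a hydrogen, the trifluoromethyl group and the aldehyde oxygen O7. Two bonds form, O3-C1 and C5-O7, and a six-membered ring of C8, C2, C5, O7, C1 and O3 closes. C8-C2 rises to a double bond. O3-C8 drops to a single bond, C2-C5 drops to a single bond and C1-O7 drops to a single bond.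

The step drawn here, read from left to right, is a [4+2] cycloaddition of an alpha-oxoketene with a carbonyl compound to a 1,3-dioxin-4-one.

The forecaster reasoned that the strongly electrophilic ketene carbon C5 would take up the aldehyde oxygen O7. The forecaster thought that the trifluoromethyl group would make C1 a hard electrophile for the weakly basic oxygen O3. From these structures one would expect a barrier that is easy to pass. The forecaster reasoned that the ketene cumulene and a carbonyl pi bond would be traded for two carbon-oxygen sigma bonds. It expected a clearly favourable balance, limited by partial loss of the conjugation in the ketene partner.

Unless something else is named, an energy here is an electronic energy at ωB97M-V/def2-TZVP on geometries from B3LYP-D3(BJ)/def2-SVP in the gas phase, and a barrier is counted from the separated molecules. The calculation finds a barrier of 3.6 kcal/mol in electronic energy above the separated molecules at ωB97M-V/def2-TZVP//B3LYP-D3(BJ)/def2-SVP in the gas phase. The blind forecast of 9.0 kcal/mol for the barrier in electronic energy above the separated molecules at ωB97M-V/def2-TZVP//B3LYP-D3(BJ)/def2-SVP in the gas phase came out 5.4 kcal/mol too high.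

The same saddle point has a number for each kind of energy. Zero-point energy brings a barrier of 5.3 kcal/mol in electronic energy with zero-point energy above the separated molecules at ωB97M-V/def2-TZVP//B3LYP-D3(BJ)/def2-SVP in the gas phase. The enthalpy of activation is the heat content of the saddle point minus that of the starting molecules, with zero-point and thermal energy included. Its value here is a barrier of 4.6 kcal/mol in enthalpy above the separated molecules at ωB97M-V/def2-TZVP//B3LYP-D3(BJ)/def2-SVP in the gas phase. Free energy yields a barrier of 18.7 kcal/mol in free energy (harmonic, 1 atm) above the separated molecules at ωB97M-V/def2-TZVP//B3LYP-D3(BJ)/def2-SVP in the gas phase. Going from electronic energy to free energy (harmonic, 1 atm) at B3LYP-D3(BJ)/def2-SVP in the gas phase raises the barrier, counted from the separated molecules, by 15.1 kcal/mol. Treating the low modes separately leads to a barrier of 19.6 kcal/mol in free energy (low modes after Grimme, 1 atm) above the separated molecules at ωB97M-V/def2-TZVP//B3LYP-D3(BJ)/def2-SVP in the gas phase. A change of standard state leads to a barrier of 16.8 kcal/mol in free energy (harmonic, 1 M) above the separated molecules at ωB97M-V/def2-TZVP//B3LYP-D3(BJ)/def2-SVP in the gas phase. With both treatments in place, the figure is a barrier of 17.7 kcal/mol in free energy (low modes after Grimme, 1 M) above the separated molecules at ωB97M-V/def2-TZVP//B3LYP-D3(BJ)/def2-SVP in the gas phase.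

The count can also begin at the complex of the two partners, the minimum at the reactant end of the path. From that minimum the climb is a barrier of 7.0 kcal/mol in electronic energy above the complex of the two partners at ωB97M-V/def2-TZVP//B3LYP-D3(BJ)/def2-SVP in the gas phase. The same start yields a barrier of 10.2 kcal/mol in free energy (harmonic, 1 M) above the complex of the two partners at ωB97M-V/def2-TZVP//B3LYP-D3(BJ)/def2-SVP in the gas phase. The two zeros differ for one and the same saddle point. Their gap has a number of its own. Counted from the complex of the two partners the barrier in electronic energy at B3LYP-D3(BJ)/def2-SVP in the gas phase is 6.6 kcal/mol higher than counted from the separated molecules. Keep basis-set superposition in mind: with a double-zeta basis, partners that sit close use each other's basis functions, so the complex and the saddle point both come out a few kcal/mol too low relative to the separated molecules.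

Where the step leads comes next. The path ends with a reaction energy in electronic energy between the minima at the two ends of the path at B3LYP-D3(BJ)/def2-SVP in the gas phase that comes to -25.2 kcal/mol. The calculation also has a reaction energy in electronic energy between the minima at the two ends of the path at ωB97M-V/def2-TZVP//B3LYP-D3(BJ)/def2-SVP in the gas phase that comes to -26.4 kcal/mol. The two sides as separate molecules show a reaction energy in electronic energy between the separate, relaxed molecules of the two sides at ωB97M-V/def2-TZVP//B3LYP-D3(BJ)/def2-SVP in the gas phase that comes to -29.8 kcal/mol. The blind forecast of -27.0 kcal/mol for the reaction energy in electronic energy between the separate, relaxed molecules of the two sides at ωB97M-V/def2-TZVP//B3LYP-D3(BJ)/def2-SVP in the gas phase came out 2.8 kcal/mol too high.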